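In `[CH2:6]=[C:8]1CCCC[C:3]1=[CH2:1]` two exocyclic methylene groups, C1 and C6, sit on neighbouring ring carbons C3 and C8 of a cyclohexane ring. The four atoms C1, C3, C8 and C6 thus make up a diene unit whose inner carbons are tied into that ring. The second molecule, `[CH2:2]=[CH:9]C=O`, has an alkene, C2-C9, with the aldehyde group on C9 and a plain methylene end at C2.

The labelled reaction is `C1CC[C:3](=[CH2:1])[C:8](=[CH2:6])C1.O=C[CH:9]=[CH2:2]>>O=C[C@H:9]1[CH2:1][C:3]2=[C:8](CCCC2)[CH2:6][CH2:2]1`. Two new bonds appear in the product: C6-C2 forms and C1-C9 forms. C6-C8 drops to a single bond, C3-C1 drops to a single bond, and C2-C9 drops to a single bond. C8-C3 rises to a double bond, which in `O=C[C@@H:9]1[CH2:2][CH2:6][C:8]2=[C:3](CCCC2)[CH2:1]1` is shared between the old ring and the new one. C9 becomes a stereocentre that carries the aldehyde group. At the saddle point the reacting atoms form a ring of six atoms; its shape is exo, with the diene unit s-cis.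

The saddle point and the minima on both sides were optimised at B3LYP-D3(BJ)/def2-SVP, and each of the three further levels is a single point on those geometries. Two questions are open. How high is the barrier at the geometry's own level, and what does each further level make of it? How does the reaction energy come out from level to level?

On conventions, barriers are counted from the separated molecules; unless something else is named they are given in electronic energy, in the gas phase, at B3LYP-D3(BJ)/def2-SVP. For the approach of the two molecules the calculation gives a barrier in electronic energy above the separated molecules at B3LYP-D3(BJ)/def2-SVP in the gas phase that comes to 9.6 kcal/mol. The next level yields a barrier in electronic energy above the separated molecules at M06-2X/def2-SVP//B3LYP-D3(BJ)/def2-SVP in the gas phase that comes to 14.0 kcal/mol. Then comes a barrier in electronic energy above the separated molecules at ωB97M-V/def2-SVP//B3LYP-D3(BJ)/def2-SVP in the gas phase that comes to 14.7 kcal/mol. The calculation at the fourth level gives a barrier in electronic energy above the separated molecules at ωB97X-D/def2-SVP//B3LYP-D3(BJ)/def2-SVP in the gas phase that comes to 14.2 kcal/mol.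

The reaction energies are taken in the same order. The calculation gives a -49.0 kcal/mol reaction energy in electronic energy between the separate, relaxed molecules of the two sides at B3LYP-D3(BJ)/def2-SVP in the gas phase. It is followed by a -53.8 kcal/mol reaction energy in electronic energy between the separate, relaxed molecules of the two sides at M06-2X/def2-SVP//B3LYP-D3(BJ)/def2-SVP in the gas phase. The third entry is a -56.8 kcal/mol reaction energy in electronic energy between the separate, relaxed molecules of the two sides at ωB97M-V/def2-SVP//B3LYP-D3(BJ)/def2-SVP in the gas phase, and the fourth is a -56.7 kcal/mol reaction energy in electronic energy between the separate, relaxed molecules of the two sides at ωB97X-D/def2-SVP//B3LYP-D3(BJ)/def2-SVP in the gas phase.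

What remains is the shift of the barrier against the geometry's own level, for this one saddle point. According to the calculation, going from B3LYP-D3(BJ)/def2-SVP to M06-2X/def2-SVP//B3LYP-D3(BJ)/def2-SVP, in electronic energy in the gas phase, raises the barrier, counted from the separated molecules, by 4.4 kcal/mol. In the same way, going from B3LYP-D3(BJ)/def2-SVP to ωB97M-V/def2-SVP//B3LYP-D3(BJ)/def2-SVP, in electronic energy in the gas phase, raises the barrier, counted from the separated molecules, by 5.1 kcal/mol. Finally, going from B3LYP-D3(BJ)/def2-SVP to ωB97X-D/def2-SVP//B3LYP-D3(BJ)/def2-SVP, in electronic energy in the gas phase, raises the barrier, counted from the separated molecules, by 4.6 kcal/mol.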